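How high is the barrier in this step? `[CH2:1]=[CH:8]CN(C=O)c1[c:6]c(ccc1Cn1cnc2c1nc(nc2N(C)C)C(F)(F)F)Cl>>FC(F)(c1nc(N(C)C)c2c(n(cn2)Cc2c3N(C=O)C[C@H:8]([CH2:1])[c:6]3c(cc2)Cl)n1)F`

Reading the left side: C6 is a benzene ring carbon with an open valence and no substituent. One neighbour of C6 carries the chlorine. The other neighbour carries a nitrogen, and that nitrogen holds a formyl group and the allyl group. C8 is the inner alkene carbon of the allyl group, and C1 is its terminal methylene carbon. The ring carbon next to the nitrogen-bearing carbon has a methylene link to a fused bicyclic ring system with a dimethylamino group and a trifluoromethyl group.

Reading the right side: C8-C6 forms and C1-C8 drops to a single bond. In the product C1 carries the open valence and C8 is a stereocentre. A new five-membered ring is drawn in the product, fused to the benzene ring. The drawing shows a five-membered ring closure by an aryl radical on an allyl group.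

How far apart are C8 and C6 at the saddle point, and what has the alkene bond done there? The optimised structure has C8-C6 of length 2.34 Å in the transition state, set beside C8-C6 measuring 1.52 Å at the end of the path. For the alkene bond I note C1-C8 of length 1.33 Å at the path's start, C1-C8 at 1.34 Å in the transition state and C1-C8 at 1.48 Å at the path's end.

Convention for everything below: barriers start from the starting minimum, as gas-phase electronic energy. The source of coordinates and energies is a neural network potential, OrbMol v2. How high, then, is the climb to that transition state? The computed step has a barrier of 1.0 kcal/mol. And where does the step finish? It carries a reaction energy that comes to -35.3 kcal/mol between the path's two minima. The path began from one starting conformer. The potential was trained to match ωB97M-V/def2-TZVPD.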